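`N/C=[N:1]/[N:2]=[CH2:7]`

Before trusting any picture of this reaction, it pays to ask what is actually drawn. The ring in which the bonds change has three atoms: N1, N2 and C7. In the reactant `N/C=[N:1]/[N:2]=[CH2:7]` these three stand in a chain, with N1 bonded to N2 and N2 joined to the methylene carbon C7 by a double bond. On its other side N1 is doubly bonded to a carbon that carries an amino group. In the product `[NH2+]=C[N:1]1[N-:2][CH2:7]1` the chain has become a ring. C7-N1 forms, and that single new bond closes the three-membered ring. C7-N2 drops to a single bond in the drawing, and so does the bond between N1 and the carbon that carries the amino group. The formal charges change as well: N2 is drawn with a negative charge, and the nitrogen that was the amino group is drawn with a positive charge and a double bond to its carbon. The whole change is written `N/C=[N:1]/[N:2]=[CH2:7]>>[NH2+]=C[N:1]1[N-:2][CH2:7]1`.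

What has to be known? How long is C7-N1 at the points of the path, and what is its bond order there? What does each point cost in energy? Where on the path does the transition state lie? How high is the barrier, and what does a second level of theory say about it?

A bond order means nothing until its kind is named, and here the bond orders are of Wiberg's kind, in the IAO basis. An energy likewise needs its convention: energies are given in electronic energy at B3LYP-D3(BJ)/def2-SVP in the gas phase, unless something else is named, and a barrier is counted from the minimum at the reactant end of the path.

Now the path can be followed from the reactant end. The thing to look at is the distance between C7 and N1, the two ends of the chain, which share no bond in the drawn reactant. According to the calculation, 7% into the stretch of the path in which the bonds change, the electronic energy at B3LYP-D3(BJ)/def2-SVP in the gas phase stands at 33.9 kcal/mol above the minimum at the reactant end of the path; C7-N1 is 1.96 Å long (bond order 0.10).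

The next thing to look at is the same pair of atoms further along, together with the energy that belongs to them. Where does the new bond reach the middle of its change? The calculation places it exactly: C7-N1 reaches half of its change at 53% of the stretch of the path in which the bonds change. At that place the molecule can be inspected again, and the calculation finds that 53% into the stretch of the path in which the bonds change, the electronic energy at B3LYP-D3(BJ)/def2-SVP in the gas phase stands at 66.0 kcal/mol above the minimum at the reactant end of the path; C7-N1 is 1.74 Å long (bond order 0.48).

Is this point already the top? As to the position of the top, the transition state lies at 64% of the stretch of the path in which the bonds change. A sceptic asks for a verdict on that position only from the bond changes themselves, and judged by how far the bond changes have come, the transition state is late. Does anything interrupt the way, such as a second phase? On this, the path runs in one stage.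

That leaves the height. For the ring closure the calculation gives a 67.8 kcal/mol barrier in electronic energy above the minimum at the reactant end of the path at B3LYP-D3(BJ)/def2-SVP in the gas phase. One functional alone is a thin basis for a number, and on the same geometries the second level gives a 69.5 kcal/mol barrier in electronic energy above the minimum at the reactant end of the path at ωB97M-V/def2-TZVP//B3LYP-D3(BJ)/def2-SVP in the gas phase.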